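Start with what all four paths share. You have the same two molecules on the board every time: the diene `CC/[CH:1]=[CH:8]/[CH:5]=[CH2:4]` and the amide `NC(=O)[CH:3]=[CH2:2]`. Read the labels with care. C1 carries the ethyl group and C4 is the methylene end of the diene; C3 carries the amide group and C2 is the methylene end of its partner. What has to happen to these atoms on every path? Two new bonds form, one at each end of the diene, and a ring of six atoms closes. Inside the old diene, C5-C8 rises to a double bond, and C4-C5 and C8-C1 drop to single bonds. In the partner, C3-C2 drops to a single bond.

Where do the paths part, then? They part at the question of which end meets which. On the ortho paths, C4-C2 and C1-C3 are the new bonds: `CC/[CH:1]=[CH:8]/[CH:5]=[CH2:4].NC(=O)[CH:3]=[CH2:2]>>CC[C@H:1]1[CH:8]=[CH:5][CH2:4][CH2:2][C@H:3]1C(N)=O`. On the meta paths, C4-C3 and C1-C2 are the new bonds: `CC/[CH:1]=[CH:8]/[CH:5]=[CH2:4].NC(=O)[CH:3]=[CH2:2]>>CC[C@H:1]1[CH:8]=[CH:5][CH2:4][C@@H:3](C(N)=O)[CH2:2]1`. In an ortho product, C1 and C3 are bonded directly; in a meta product, C2 stands between them. Each pairing then comes in two forms, endo and exo, with the same bonds and a different name. That leaves you four paths and three questions. What do the forming bonds look like at each transition state? How high is each barrier, counted from one common zero? Does any one path stand clear of the others?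

Take the lengths of the forming bonds, beginning with the ortho pairing in its endo form: the optimised structure has 2.10 Å for C4-C2 and 2.45 Å for C1-C3 at the transition state of the endo ortho path. Turn to the meta pairing, again in its endo form, and you find 2.35 Å for C4-C3 and 2.15 Å for C1-C2 at the transition state of the endo meta path. The exo form of that pairing has 2.37 Å for C4-C3 and 2.14 Å for C1-C2 at the transition state of the exo meta path. Back at the ortho pairing, the exo form has 2.06 Å for C4-C2 and 2.50 Å for C1-C3 at the transition state of the exo ortho path.

Now you need a yardstick: by bond order is meant the Wiberg bond order in the IAO basis, at B3LYP-D3(BJ)/def2-SVP. How far have the two forming bonds come, then? On the endo side, the two forming bonds have made 35% of their change in bond order on average at the transition state of the endo ortho path, and the two forming bonds have made 35% of their change in bond order on average at the transition state of the endo meta path. On the exo side, the two forming bonds have made 36% of their change in bond order on average at the transition state of the exo meta path, and the two forming bonds have made 36% of their change in bond order on average at the transition state of the exo ortho path.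

Next, the energies. Barriers are counted from the separated molecules; unless something else is named they are given in electronic energy, in the gas phase, at ωB97M-V/def2-TZVP//B3LYP-D3(BJ)/def2-SVP. The calculation gives a 17.1 kcal/mol barrier in electronic energy above the separated molecules at ωB97M-V/def2-TZVP//B3LYP-D3(BJ)/def2-SVP in the gas phase on the endo ortho path. Next comes a 17.8 kcal/mol barrier in electronic energy above the separated molecules at ωB97M-V/def2-TZVP//B3LYP-D3(BJ)/def2-SVP in the gas phase on the endo meta path. Then you have a 17.2 kcal/mol barrier in electronic energy above the separated molecules at ωB97M-V/def2-TZVP//B3LYP-D3(BJ)/def2-SVP in the gas phase on the exo meta path. The fourth figure is a 16.4 kcal/mol barrier in electronic energy above the separated molecules at ωB97M-V/def2-TZVP//B3LYP-D3(BJ)/def2-SVP in the gas phase on the exo ortho path. Across the four you have a range of 1.4 kcal/mol between the lowest and the highest value of the barrier in electronic energy above the separated molecules at ωB97M-V/def2-TZVP//B3LYP-D3(BJ)/def2-SVP in the gas phase in the series.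

Does one path stand clear? Compare the two ortho paths: the barrier in electronic energy above the separated molecules at ωB97M-V/def2-TZVP//B3LYP-D3(BJ)/def2-SVP in the gas phase of the endo ortho path and that of the exo ortho path lie 0.7 kcal/mol apart, which counts as about the same. The exo ortho path and the endo ortho path lie too close to name a winner. What of the meta paths? The barrier in electronic energy above the separated molecules at ωB97M-V/def2-TZVP//B3LYP-D3(BJ)/def2-SVP in the gas phase on the endo meta path, 17.8 kcal/mol, is higher than that on the exo ortho path, 16.4 kcal/mol. The barrier in electronic energy above the separated molecules at ωB97M-V/def2-TZVP//B3LYP-D3(BJ)/def2-SVP in the gas phase on the exo ortho path, 16.4 kcal/mol, and that on the exo meta path, 17.2 kcal/mol, are about the same. Set the exo meta path beside the endo ortho path, and the barrier in electronic energy above the separated molecules at ωB97M-V/def2-TZVP//B3LYP-D3(BJ)/def2-SVP in the gas phase on the exo meta path, 17.2 kcal/mol, and that on the endo ortho path, 17.1 kcal/mol, are about the same.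

Now put the transition states side by side. How even are the two forming bonds on each path? You have one number per path for that, the synchronicity. In rising order of the synchronicity at the transition state: the exo ortho path, 0.73, and the endo ortho path, 0.76, about the same; the endo meta path, 0.86, and the exo meta path, 0.86, about the same. Which bond has come further on the exo ortho path? C4-C2 is further along than C1-C3 at the transition state of the exo ortho path. And where does each transition state lie along its path? The transition state is early in all four paths.

That leaves the products, where each path ends. The endo ortho product `CC[C@H]1C=CCC[C@H]1C(N)=O` comes with a reaction energy of -44.4 kcal/mol in electronic energy between the separate, relaxed molecules of the two sides at ωB97M-V/def2-TZVP//B3LYP-D3(BJ)/def2-SVP in the gas phase on the endo ortho path. The endo meta product `CC[C@H]1C=CC[C@@H](C(N)=O)C1` comes with a reaction energy of -45.4 kcal/mol in electronic energy between the separate, relaxed molecules of the two sides at ωB97M-V/def2-TZVP//B3LYP-D3(BJ)/def2-SVP in the gas phase on the endo meta path. For the exo meta product `CC[C@@H]1C=CC[C@@H](C(N)=O)C1` you have a reaction energy of -45.2 kcal/mol in electronic energy between the separate, relaxed molecules of the two sides at ωB97M-V/def2-TZVP//B3LYP-D3(BJ)/def2-SVP in the gas phase on the exo meta path. And the exo ortho product `CC[C@@H]1C=CCC[C@H]1C(N)=O` comes with a reaction energy of -45.7 kcal/mol in electronic energy between the separate, relaxed molecules of the two sides at ωB97M-V/def2-TZVP//B3LYP-D3(BJ)/def2-SVP in the gas phase on the exo ortho path.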